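Gather round the board, and let us begin with our forecaster. At first sight the forecaster thought that the trifluoromethyl group should pull electron density out of the diene. Let us write down the two molecules it was looking at and what they become: `FC(F)(F)/[CH:1]=[CH:8]/[CH:6]=[CH2:3].NC(=O)[CH:9]=[CH2:2]>>NC(=O)[C@H:9]1[CH2:3][CH:6]=[CH:8][C@H:1](C(F)(F)F)[CH2:2]1`. As drawn, from left to right, this step is a Diels-Alder reaction. Partner A is `[CH2:3]=[CH:6]/[CH:8]=[CH:1]/C(F)(F)F`, which bears C1, C3, C6 and C8, and partner B is `[CH2:2]=[CH:9]C(N)=O`, which bears C2 and C9.

We read the drawing slowly. The trifluoromethyl group stands on C1, at one end of the four-carbon chain, and C3 is the bare methylene at the other end. The amide group stands on C9, and C2 is the bare methylene bonded to it. C3-C9 forms. C1-C2 forms. The product ring has six atoms. C6-C8 rises to a double bond. C3-C6, C8-C1 and C9-C2 each drop to a single bond.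

We follow the thinking further. The forecaster reasoned that the amide group would also pull density out of its alkene. The forecaster expected two electron-poor partners to react sluggishly. It argued that joining C1 to C2 and C3 to C9 would be the less naturally polarized pairing and would add a little more to the barrier. The forecaster judged that the barrier should stand noticeably above that of a plain diene with this dienophile. The forecaster expected the amide group to delocalize the developing charge at C9. It reasoned that C3-C9 should therefore be the longer forming bond. It expected C1-C2 to be the shorter one, with the trifluoromethyl group keeping it from being very short. The forecaster expected a central transition state with both partners electron-poor.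

Now we go to the calculation. We want three things from the saddle point: how long the new bonds are, what it costs to reach it, and where on the path we find it. The path runs in one stage.

We start at the amide end, where the optimised structure has C3-C9 measuring 2.38 Å at the transition state. The forecast of 2.40 Å for C3-C9 came out 0.02 Å too long, which counts as a hit. Across the ring, at the trifluoromethyl end, we find C1-C2 measuring 2.16 Å. The forecast of 2.18 Å for C1-C2 came out 0.02 Å too long, which counts as a hit. For a scale, we write beside these C3-C9 measuring 1.54 Å at the product end of the path and C1-C2 measuring 1.54 Å.

Now the cost. What follows is electronic energy at ωB97M-V/def2-TZVP on geometries from B3LYP-D3(BJ)/def2-SVP in the gas phase wherever nothing else is named, with each barrier counted from the separated molecules. The first bill on the board is 18.9 kcal/mol of electronic energy to distort partner A into its transition-state shape at B3LYP-D3(BJ)/def2-SVP in the gas phase. The second bill is 8.5 kcal/mol of electronic energy to distort partner B into its transition-state shape at B3LYP-D3(BJ)/def2-SVP in the gas phase. Against these two stands an electronic interaction energy of -17.5 kcal/mol between the two distorted partners at the transition state at B3LYP-D3(BJ)/def2-SVP in the gas phase. The 18.9 kcal/mol of electronic energy to distort partner A, the 8.5 kcal/mol of electronic energy to distort partner B and the electronic interaction energy of -17.5 kcal/mol between them add up to the barrier of 9.9 kcal/mol in electronic energy above the separated molecules at B3LYP-D3(BJ)/def2-SVP in the gas phase. The figure we carry forward is a 16.8 kcal/mol barrier in electronic energy above the separated molecules at ωB97M-V/def2-TZVP//B3LYP-D3(BJ)/def2-SVP in the gas phase. The blind forecast of 23.0 kcal/mol for the barrier in electronic energy above the separated molecules at ωB97M-V/def2-TZVP//B3LYP-D3(BJ)/def2-SVP in the gas phase came out 6.2 kcal/mol too high. For the whole step we write down a reaction energy in electronic energy between the separate, relaxed molecules of the two sides at ωB97M-V/def2-TZVP//B3LYP-D3(BJ)/def2-SVP in the gas phase that comes to -49.1 kcal/mol.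

We turn next to the electrons, and we need one convention: bond orders are Wiberg bond orders in the IAO basis and charges are IAO charges, at B3LYP-D3(BJ)/def2-SVP. For the separate partners we put up the HOMO of partner B at -6.9 eV at B3LYP-D3(BJ)/def2-SVP and the LUMO of partner A at -1.8 eV at B3LYP-D3(BJ)/def2-SVP. From the other pair of orbitals we put up the HOMO of partner A at -7.2 eV at B3LYP-D3(BJ)/def2-SVP and the LUMO of partner B at -1.0 eV at B3LYP-D3(BJ)/def2-SVP. The gap from the HOMO of partner B to the LUMO of partner A at B3LYP-D3(BJ)/def2-SVP, 5.1 eV, is smaller than the gap from the HOMO of partner A to the LUMO of partner B at B3LYP-D3(BJ)/def2-SVP, 6.1 eV. At the saddle point, partner A has given up 0.03 e of charge at the transition state, and partner B has taken up 0.03 e of charge at the transition state. Let us look at the two atoms of the new bond at the trifluoromethyl end. At C1 we begin with a charge of -0.20 e on C1 at the reactant end of the path and arrive at a charge of -0.17 e on C1 at the transition state. At C2 the pair is a charge of -0.22 e on C2 at the reactant end of the path and a charge of -0.24 e on C2 at the transition state.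

That leaves the third question, and bond orders are the tool for it. The two forming bonds carry a bond order of 0.29 for C3-C9 and a bond order of 0.39 for C1-C2. The middle bond of the chain shows a bond order of 1.36 for C6-C8. The three bonds drawn double in the reactants carry a bond order of 1.56 for C3-C6, a bond order of 1.46 for C8-C1 and a bond order of 1.50 for C9-C2. C3-C9 has covered 30% of the way to its product bond order, and C1-C2 has covered 40% of the way to its product bond order. On average the two forming bonds stand at 35% of their change in bond order. So where does the saddle point stand on the path? The blind forecast that the transition state would be central does not hold: the saddle point is early.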